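A: Begin with what the forecaster could see: the drawn structures, the list of bonds that change, the level and the medium. It saw no energy, no length and no bond order from the calculation.

B: And the structures themselves?

A: The reactant is `c1ccc(/[CH:2]=[CH:1]/[CH:5]=[CH:3]\[CH:6]=[CH2:8])nc1`, an open chain of six carbons with a pyridyl ring attached to C2. The product is `c1ccc([C@@H:2]2[CH2:8][CH:6]=[CH:3][CH:5]=[CH:1]2)nc1`, in which that chain has become a six-membered ring.

B: Which bond does the work?

A: C8-C2 forms and joins the two ends of the chain. In the drawings C8-C6, C3-C5 and C1-C2 are double bonds in the reactant and single in the product. C6-C3 and C5-C1 go the other way.

B: How did the forecaster get to a barrier?

A: The forecaster reasoned that the pyridyl group would stabilise the conjugated chain and could push the barrier up slightly. It thought the ring on C2 would have to turn out of conjugation during closure, at some further cost. The unsubstituted end at C8 was expected to make the approach easier. The forecaster concluded that the barrier should lie somewhat above that of the parent closure.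

B: And the geometry at the saddle point?

A: The forecaster pictured a long forming bond, with the double bonds expected to be only partly shifted. It reasoned that the pyridyl group would favour a slightly wider approach of the two ends. The forecaster judged that the new bond would be less developed than the reorganisation of the double bonds, and it guessed a central position.

B: Then the calculation. What is the saddle point like?

A: The optimised structure has a single imaginary frequency of 503i cm-1, and along the path the bonds change in one stage.

B: How far apart are the two ends there?

A: The geometry shows C8-C2 measuring 2.26 Å at the transition state. On this distance, the forecast of 2.20 Å for C8-C2 was 0.06 Å too short, which counts as a hit. For reference, the ring ends up with C8-C2 measuring 1.54 Å at the product end of the path.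

B: Before you quote bond orders, say what they are.

A: Here by bond order is meant the Wiberg bond order in the IAO basis, by charge the IAO charge, at B3LYP-D3(BJ)/def2-SVP. The forming contact has a bond order of 0.41 for C8-C2 at the transition state, and C8-C2 has made 40% of its change in bond order.

B: What of the three bonds drawn double in the reactant?

A: The analysis assigns a bond order of 1.45 for C8-C6 at the transition state, a bond order of 1.38 for C3-C5 and a bond order of 1.37 for C1-C2.

B: And the two that become double?

A: They carry a bond order of 1.46 for C6-C3 and a bond order of 1.48 for C5-C1.

B: Where does that put the transition state along the path?

A: The blind forecast that the transition state would be central holds: this is a central transition state.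

B: Do the charges at the two ends move?

A: C8 goes from a charge of -0.28 e on C8 at the reactant end of the path to a charge of -0.27 e on C8 at the transition state. C2 has a charge of -0.14 e on C2 at the reactant end of the path and a charge of -0.14 e on C2 at the transition state.

B: Now the energies. State the convention.

A: For the energies, what follows is electronic energy at ωB97M-V/def2-TZVP on geometries from B3LYP-D3(BJ)/def2-SVP in the gas phase wherever nothing else is named, with each barrier counted from the reactant at its lowest located minimum. Ring closure comes with a reaction energy in electronic energy between the separate, relaxed molecules of the two sides at ωB97M-V/def2-TZVP//B3LYP-D3(BJ)/def2-SVP in the gas phase that comes to -15.5 kcal/mol.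

B: How high is the climb?

A: The calculation finds a barrier in electronic energy above the reactant at its lowest located minimum at ωB97M-V/def2-TZVP//B3LYP-D3(BJ)/def2-SVP in the gas phase that comes to 30.7 kcal/mol. As to that height, the blind forecast of 31.0 kcal/mol for the barrier in electronic energy above the reactant at its lowest located minimum at ωB97M-V/def2-TZVP//B3LYP-D3(BJ)/def2-SVP in the gas phase was 0.3 kcal/mol too high, which counts as a hit.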